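`Clc1cccc([N:7]=[N+:6]=[N-:8])c1.O=C(C(F)(F)F)[CH:1]=[CH2:9]`

Four aryl azides are set against one alkene. The alkene is `[CH2:9]=[CH:1]C(=O)C(F)(F)F`: its internal carbon C1 bears a ketone carbonyl that carries a trifluoromethyl group, and its terminal carbon C9 is a plain methylene end. Each azide carries its aryl group on N7, N8 is the unsubstituted terminal nitrogen, and N6 sits between them. The 3-chlorophenyl case, with the reacting atoms labelled, is drawn as `Clc1cccc([N:7]=[N+:6]=[N-:8])c1.O=C(C(F)(F)F)[CH:1]=[CH2:9]>>O=C(C(F)(F)F)[C@@H:1]1[N:7](c2cccc(Cl)c2)[N:6]=[N:8][CH2:9]1`. The drawing asks for two new bonds, N7-C1 and N8-C9, which close a ring of five atoms: N7, N6, N8, C9 and C1. C1-C9 drops to a single bond in the same step, and N7-N6 drops to a single bond as well. The trifluoromethyl ketone group stays on C1, so it ends up as a substituent on the new ring, on the carbon bonded to the aryl-bearing N7.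

Only the aryl group differs, and it sits directly on a reacting atom. In every member the alkene half of the drawing is identical. In the 3-chlorophenyl azide, `[N-:8]=[N+:6]=[N:7]c1cccc(Cl)c1`, a chlorine stands two ring bonds away from the carbon that holds N7. The pentafluorophenyl azide, `[N-:8]=[N+:6]=[N:7]c1c(F)c(F)c(F)c(F)c1F`, has fluorine on all five of the other ring carbons. The 2-chlorophenyl azide, `[N-:8]=[N+:6]=[N:7]c1ccccc1Cl`, has its chlorine on the ring carbon adjacent to the one holding N7. The 3-cyanophenyl azide, `N#Cc1cccc([N:7]=[N+:6]=[N-:8])c1`, has a cyano group at the ring position that the chlorine takes in the 3-chlorophenyl member. As drawn, the members fall into two pairs: pentafluorophenyl and 2-chlorophenyl carry a halogen beside the carbon bearing N7, whereas 3-chlorophenyl and 3-cyanophenyl have hydrogen on both of those ring positions.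

The forecaster reasoned that the ketone and its trifluoromethyl group would make the alkene strongly electron-poor. It reasoned that the barrier would then depend mainly on how readily the azide gave up electron density. Every pull of the aryl ring on the azide nitrogens should therefore raise the barrier. The forecaster expected that the 3-chlorophenyl member, with one meta chlorine, would have the lowest barrier. A chlorine beside the carbon bearing N7 should withdraw more strongly through its shorter path and should also hinder the approach of the alkene. The 2-chlorophenyl member should therefore lie a little higher. The forecaster thought that a meta cyano group would deplete the azide more than either chlorine, and that the 3-cyanophenyl member would stand higher still. The pentafluorophenyl ring should be the strongest withdrawer of the four and should give the highest barrier. The rising order should follow the withdrawing strength of the aryl group, with the ortho chlorine just above the meta chlorine.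

The comparison needs a common footing for its energies: unless something else is named, an energy here is an electronic energy at ωB97M-V/def2-TZVP on geometries from B3LYP-D3(BJ)/def2-SVP in the gas phase and a barrier is counted from the separated molecules. For the barriers themselves, the blind forecast that the barriers would rise in the order the 3-chlorophenyl member, the 2-chlorophenyl member, the 3-cyanophenyl member and the pentafluorophenyl member does not hold: in rising order of the barrier in electronic energy above the separated molecules at ωB97M-V/def2-TZVP//B3LYP-D3(BJ)/def2-SVP in the gas phase: the 2-chlorophenyl member, 14.9 kcal/mol, and the pentafluorophenyl member, 15.4 kcal/mol, about the same; the 3-chlorophenyl member, 16.7 kcal/mol, and the 3-cyanophenyl member, 16.9 kcal/mol, about the same. Across the four members the calculation spans a range of 2.0 kcal/mol between the lowest and the highest value of the barrier in electronic energy above the separated molecules at ωB97M-V/def2-TZVP//B3LYP-D3(BJ)/def2-SVP in the gas phase in the series. A second set of energies comes from the method that supplied the geometries, and there the spread is a range of 1.6 kcal/mol between the lowest and the highest value of the barrier in electronic energy above the separated molecules at B3LYP-D3(BJ)/def2-SVP in the gas phase in the series.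

What else varies from member to member? The reaction energy comes next. Forming the ring from the two partners comes with a reaction energy for the 3-chlorophenyl member of -26.9 kcal/mol in electronic energy between the separate, relaxed molecules of the two sides at ωB97M-V/def2-TZVP//B3LYP-D3(BJ)/def2-SVP in the gas phase. Beside that stands a reaction energy for the pentafluorophenyl member of -27.0 kcal/mol in electronic energy between the separate, relaxed molecules of the two sides at ωB97M-V/def2-TZVP//B3LYP-D3(BJ)/def2-SVP in the gas phase. The third value is a reaction energy for the 2-chlorophenyl member of -28.0 kcal/mol in electronic energy between the separate, relaxed molecules of the two sides at ωB97M-V/def2-TZVP//B3LYP-D3(BJ)/def2-SVP in the gas phase. Then comes a reaction energy for the 3-cyanophenyl member of -27.0 kcal/mol in electronic energy between the separate, relaxed molecules of the two sides at ωB97M-V/def2-TZVP//B3LYP-D3(BJ)/def2-SVP in the gas phase.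

A further question concerns the two new bonds: how far has each come at the saddle point? For this and for the atoms below, the charges are IAO charges and the bond orders are of Wiberg's kind, in the IAO basis, at B3LYP-D3(BJ)/def2-SVP. The transition state is early in all four members. N7-C1 stands at 30% of its change in bond order at the transition state of the 3-chlorophenyl member, while N8-C9 stands at 48% of its change in bond order. For the same pair of bonds, N7-C1 stands at 30% of its change in bond order at the transition state of the pentafluorophenyl member, and N8-C9 stands at 47% of its change in bond order. With the chlorine beside the ring carbon bearing N7, N7-C1 stands at 29% of its change in bond order at the transition state of the 2-chlorophenyl member, and N8-C9 stands at 50% of its change in bond order. The cyano case gives a fourth pair: N7-C1 stands at 30% of its change in bond order at the transition state of the 3-cyanophenyl member, and N8-C9 stands at 48% of its change in bond order.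

The charges at the two ends of N8-C9 remain. N8 is the terminal azide nitrogen and C9 the methylene end of the alkene. Two of the values at the nitrogen are -0.13 e on N8 at the transition state of the 3-chlorophenyl member and -0.12 e on N8 at the transition state of the pentafluorophenyl member. The other two are -0.14 e on N8 at the transition state of the 2-chlorophenyl member and -0.13 e on N8 at the transition state of the 3-cyanophenyl member. Across that bond, the methylene carbon has -0.25 e on C9 at the transition state of the 3-chlorophenyl member and -0.25 e on C9 at the transition state of the pentafluorophenyl member. Its remaining values are -0.24 e on C9 at the transition state of the 2-chlorophenyl member and -0.25 e on C9 at the transition state of the 3-cyanophenyl member.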